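Which bonds have to be made and broken in `c1coc([C:9]2=[CH:1][C@@H:8]3O[C@H:2]2[CH:4]=[CH:6]3)n1>>o1[cH:2][cH:4][cH:6][cH:8]1.c1coc([C:9]#[CH:1])n1`? C2-C9 and C8-C1 break, and no new bond forms between atoms that were apart. C1-C9, a double bond as drawn, rises to a triple bond. In the product ring, C2-C4 and C6-C8 gain double-bond character, and C4-C6 drops to a single bond. The oxygen linking C2 and C8 keeps both its bonds, and the ring on C9 stays as drawn. The step drawn here, read from left to right, is a retro-Diels-Alder loss of an alkyne from a 7-oxanorbornadiene to a furan.

What has to be known here? How high is the saddle point, and where do the separated products lie? Each answer is a number at some level, so a third question comes with them: how far does each number differ from level to level?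

The saddle point and the minima on both sides were optimised at B3LYP-D3(BJ)/def2-SVP in gas phase, and every other level here is a single point on those structures. Unless something else is named, an energy here is an electronic energy at B3LYP-D3(BJ)/def2-SVP in the gas phase, and a barrier is counted from the reactant at its lowest located minimum. How high is the saddle point at the level of the optimisation? The calculation gives a 35.8 kcal/mol barrier in electronic energy above the reactant at its lowest located minimum at B3LYP-D3(BJ)/def2-SVP in the gas phase. For the whole step, it arrives at an 18.1 kcal/mol reaction energy in electronic energy between the separate, relaxed molecules of the two sides at B3LYP-D3(BJ)/def2-SVP in the gas phase.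

Next by name comes B3LYP/def2-SVP, on the basis set of the optimisation. What stands there? The reactant faces a 36.0 kcal/mol barrier in electronic energy above the reactant at its lowest located minimum at B3LYP/def2-SVP//B3LYP-D3(BJ)/def2-SVP in the gas phase. The whole step comes to an 11.4 kcal/mol reaction energy in electronic energy between the separate, relaxed molecules of the two sides at B3LYP/def2-SVP//B3LYP-D3(BJ)/def2-SVP in the gas phase. In electronic energy in the gas phase, the change from B3LYP-D3(BJ)/def2-SVP to B3LYP/def2-SVP//B3LYP-D3(BJ)/def2-SVP moves the barrier, counted from the reactant at its lowest located minimum, by 0.2 kcal/mol, which counts as about the same.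

M06-2X/6-31G(d) brings another functional and another basis set. What does the saddle point cost there? This calculation has a 39.5 kcal/mol barrier in electronic energy above the reactant at its lowest located minimum at M06-2X/6-31G(d)//B3LYP-D3(BJ)/def2-SVP in the gas phase. Beside it stands a 21.5 kcal/mol reaction energy in electronic energy between the separate, relaxed molecules of the two sides at M06-2X/6-31G(d)//B3LYP-D3(BJ)/def2-SVP in the gas phase. In electronic energy in the gas phase, the change from B3LYP-D3(BJ)/def2-SVP to M06-2X/6-31G(d)//B3LYP-D3(BJ)/def2-SVP raises the barrier, counted from the reactant at its lowest located minimum, by 3.8 kcal/mol.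

PBE0-D3(BJ)/def2-SVP names a third functional and returns to the basis set of the optimisation. How do the two numbers read now? The saddle point comes with a 41.4 kcal/mol barrier in electronic energy above the reactant at its lowest located minimum at PBE0-D3(BJ)/def2-SVP//B3LYP-D3(BJ)/def2-SVP in the gas phase. The whole step comes with a 27.3 kcal/mol reaction energy in electronic energy between the separate, relaxed molecules of the two sides at PBE0-D3(BJ)/def2-SVP//B3LYP-D3(BJ)/def2-SVP in the gas phase. In electronic energy in the gas phase, the change from B3LYP-D3(BJ)/def2-SVP to PBE0-D3(BJ)/def2-SVP//B3LYP-D3(BJ)/def2-SVP raises the barrier, counted from the reactant at its lowest located minimum, by 5.6 kcal/mol.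

One question remains: what stands there when only the basis set is exchanged, at PBE0-D3(BJ)/def2-TZVP? The reactant now faces a 40.5 kcal/mol barrier in electronic energy above the reactant at its lowest located minimum at PBE0-D3(BJ)/def2-TZVP//B3LYP-D3(BJ)/def2-SVP in the gas phase. For the whole step, the figure is a 23.9 kcal/mol reaction energy in electronic energy between the separate, relaxed molecules of the two sides at PBE0-D3(BJ)/def2-TZVP//B3LYP-D3(BJ)/def2-SVP in the gas phase. In electronic energy in the gas phase, the change from B3LYP-D3(BJ)/def2-SVP to PBE0-D3(BJ)/def2-TZVP//B3LYP-D3(BJ)/def2-SVP raises the barrier, counted from the reactant at its lowest located minimum, by 4.8 kcal/mol.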